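`CC(C)(C)[C@@H:8]1[CH:3]=[CH:4][CH2:5][C:6](=O)[O:7]1>>CC(C)(C)/[CH:8]=[CH:3]\[CH:4]=[CH2:5].O=[C:6]=[O:7]`

`O=[C:6]1[CH2:5][CH:4]=[CH:3][C@H:8](C2CCCC2)[O:7]1>>O=[C:6]=[O:7].C1CCC(/[CH:8]=[CH:3]\[CH:4]=[CH2:5])C1`

The two reactions drawn here belong to one class: read from left to right, each is a retro-hetero-Diels-Alder loss of carbon dioxide from a 3,6-dihydro-2-pyranone to a diene.

Same in both: a six-membered ring ester, read round the ring as C8, C3, C4, C5, C6, O7. There's a double bond between C3 and C4, a methylene at C5, and a carbonyl carbon at C6 that also carries ring oxygen O7. C8 has one hydrogen and closes the ring through O7. Two bonds break, C5-C6 and C8-O7, and no new pair of atoms gets bonded. C4-C3 drops to a single bond, while C5-C4, C3-C8 and O7-C6 each rise to a double bond. Products, for both: carbon dioxide, built from C6, O7 and the carbonyl oxygen, plus a diene running C8, C3, C4, C5, with C5 as its methylene end and the group on C8 drawn cis to C4. The one change between the drawings is the group on C8. The tert-butyl member has a tert-butyl group there, and the cyclopentyl member has a cyclopentyl ring joined through one of its carbons. Note for later: that group sits directly on a reacting atom. C8 is one end of the C8-O7 bond that breaks, and in the product it is the substituted end of the diene.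

The geometries come from B3LYP-D3(BJ)/def2-SVP for both levels; the numbers compared are electronic energies in the gas phase; a gap is called only where it is larger than 1.0 kcal/mol; the two barriers have the same kind of zero: the reactant at its lowest located minimum.

At B3LYP-D3(BJ)/def2-SVP one finds a barrier of 48.3 kcal/mol for the tert-butyl member and of 43.4 kcal/mol for the cyclopentyl member: the cyclopentyl member has the lower barrier, by 4.9 kcal/mol.

At ωB97M-V/def2-TZVP, the tert-butyl member has a barrier of 55.4 kcal/mol and the cyclopentyl member one of 49.7 kcal/mol: the two lie 5.7 kcal/mol apart, and the cyclopentyl member has the lower barrier.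

The tert-butyl member's barrier moves by +7.1 kcal/mol from B3LYP-D3(BJ)/def2-SVP to ωB97M-V/def2-TZVP, the cyclopentyl member's by +6.3 kcal/mol; the cyclopentyl member's barrier less the tert-butyl member's makes a gap of -4.9 kcal/mol before the change and of -5.7 kcal/mol after, a move of 0.8 kcal/mol.

Across 387 counted pairs of 306 reactions in this class, by size, the median move is 5.7 kcal/mol for a barrier and 0.6 kcal/mol for a gap, and eight gaps of ten move by 1.3 kcal/mol or less; of the 267 pairs whose gap is called at B3LYP-D3(BJ)/def2-SVP, the order at ωB97M-V/def2-TZVP is the same in 226, the reverse in none and too close to call in 41; this pair is one of those counted.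

Where a further pair of the class comes in, the gap at ωB97M-V/def2-TZVP is estimated as the gap at B3LYP-D3(BJ)/def2-SVP, plus or minus 1.3 kcal/mol in eight cases of ten; a single barrier is another matter: its median move, 5.7 kcal/mol, is at least twice the gap's, 0.6 kcal/mol; these numbers are on the change of level alone, not on how true either level is.

Worked on this pair: a move of 0.8 kcal/mol, within the allowance of 1.3 kcal/mol; and the order stands: the lower barrier is the cyclopentyl member's at B3LYP-D3(BJ)/def2-SVP and at ωB97M-V/def2-TZVP.

How often such an estimate holds was counted on some computed cases of the class; for further cases it may hold less often.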